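In `C[N:6](C)Cc1cccc(F)c1.N#C[CH2:7][Br:5]>>C[N+:6](C)(Cc1cccc(F)c1)[CH2:7]C#N.[Br-:5]`, N6 carries two methyl groups and a benzyl group whose ring has a fluorine meta to the side chain, and C7 sits between a cyano group and Br5. The bonds at stake are N6-C7, which forms, and C7-Br5, which breaks. As drawn, from left to right, this step is a Menshutkin reaction (an amine with an alkyl halide).

How high should the climb be? The forecaster reasoned that the cyano group next to C7 makes this bromide a much better alkylating agent than a simple primary bromide. Bromide was thought to be a good leaving group. The forecaster judged that the benzyl group and the meta-fluorine would reduce the nucleophilicity of N6 only mildly. It expected a barrier below that of an unactivated alkyl bromide.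

Which way should the step run? The forecaster argued that the medium would solvate the bromide anion and the ammonium cation well. It reasoned that the new nitrogen-carbon bond is strong and that the step would run downhill.

Now the calculation. Energies are given in electronic energy at ωB97M-V/def2-TZVP//B3LYP-D3(BJ)/ma-def2-SVP (with p functions on hydrogen) in a conductor-like polarizable continuum model of acetonitrile, unless something else is named, and a barrier is counted from the separated molecules; the geometries were optimised in that medium too. The saddle point carries a barrier of 11.7 kcal/mol in electronic energy above the separated molecules at ωB97M-V/def2-TZVP//B3LYP-D3(BJ)/ma-def2-SVP (with p functions on hydrogen) in a conductor-like polarizable continuum model of acetonitrile. On the height of that climb: the blind forecast of 17.0 kcal/mol for the barrier in electronic energy above the separated molecules at ωB97M-V/def2-TZVP//B3LYP-D3(BJ)/ma-def2-SVP (with p functions on hydrogen) in a conductor-like polarizable continuum model of acetonitrile lies 5.3 kcal/mol over the calculated value.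

What happens to this number when the vibrations enter? The first correction brings a barrier of 13.2 kcal/mol in electronic energy with zero-point energy above the separated molecules at ωB97M-V/def2-TZVP//B3LYP-D3(BJ)/ma-def2-SVP (with p functions on hydrogen) in a conductor-like polarizable continuum model of acetonitrile. Enthalpy comes next, with a barrier of 13.1 kcal/mol in enthalpy above the separated molecules at ωB97M-V/def2-TZVP//B3LYP-D3(BJ)/ma-def2-SVP (with p functions on hydrogen) in a conductor-like polarizable continuum model of acetonitrile. The step after that leads to a barrier of 25.9 kcal/mol in free energy (harmonic, 1 atm) above the separated molecules at ωB97M-V/def2-TZVP//B3LYP-D3(BJ)/ma-def2-SVP (with p functions on hydrogen) in a conductor-like polarizable continuum model of acetonitrile.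

The treatment of low modes after Grimme places the entropy of each vibration between that of a harmonic oscillator and that of a free rotor, the softer the vibration the closer to the rotor, while zero-point energy and enthalpy stay harmonic. That treatment leads to a barrier of 26.7 kcal/mol in free energy (low modes after Grimme, 1 atm) above the separated molecules at ωB97M-V/def2-TZVP//B3LYP-D3(BJ)/ma-def2-SVP (with p functions on hydrogen) in a conductor-like polarizable continuum model of acetonitrile.

The standard state is the remaining choice. The harmonic treatment then gives a barrier of 24.0 kcal/mol in free energy (harmonic, 1 M) above the separated molecules at ωB97M-V/def2-TZVP//B3LYP-D3(BJ)/ma-def2-SVP (with p functions on hydrogen) in a conductor-like polarizable continuum model of acetonitrile. The treatment after Grimme gives a barrier of 24.8 kcal/mol in free energy (low modes after Grimme, 1 M) above the separated molecules at ωB97M-V/def2-TZVP//B3LYP-D3(BJ)/ma-def2-SVP (with p functions on hydrogen) in a conductor-like polarizable continuum model of acetonitrile.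

What does the level of theory do to the bare climb on unchanged geometries? The barrier in electronic energy above the separated molecules in a conductor-like polarizable continuum model of acetonitrile, always with the saddle point and the minima on both sides as optimised at B3LYP-D3(BJ)/ma-def2-SVP (with p functions on hydrogen), comes to 2.7 kcal/mol at B3LYP-D3(BJ)/ma-def2-SVP (with p functions on hydrogen), 4.2 kcal/mol at B3LYP-D3(BJ)/def2-TZVP, 10.6 kcal/mol at M06-2X/def2-TZVP, 7.7 kcal/mol at PBE0-D3(BJ)/def2-TZVP and 11.7 kcal/mol at ωB97M-V/def2-TZVP.

Where does the step lead? The path closes with a reaction energy of -22.3 kcal/mol in electronic energy between the minima at the two ends of the path at ωB97M-V/def2-TZVP//B3LYP-D3(BJ)/ma-def2-SVP (with p functions on hydrogen) in a conductor-like polarizable continuum model of acetonitrile. The calculation also finds a reaction energy of -23.4 kcal/mol in electronic energy between the minima at the two ends of the path at B3LYP-D3(BJ)/ma-def2-SVP (with p functions on hydrogen) in a conductor-like polarizable continuum model of acetonitrile. The step comes to a reaction energy of -19.3 kcal/mol in electronic energy between the separate, relaxed molecules of the two sides at ωB97M-V/def2-TZVP//B3LYP-D3(BJ)/ma-def2-SVP (with p functions on hydrogen) in a conductor-like polarizable continuum model of acetonitrile. The blind forecast of -11.0 kcal/mol for the reaction energy in electronic energy between the separate, relaxed molecules of the two sides at ωB97M-V/def2-TZVP//B3LYP-D3(BJ)/ma-def2-SVP (with p functions on hydrogen) in a conductor-like polarizable continuum model of acetonitrile lies 8.3 kcal/mol over the calculated value.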